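Student: How close can somebody come to the boat transition state of this rearrangement with nothing but the drawn structures?

Let us begin with what the forecaster could see. It had the reactant `C1COC(/[CH:1]=[CH:5]/[CH2:6][O:3][CH:9]=[CH2:8])O1` and the product `C1COC([C@@H:1]([CH2:8][CH:9]=[O:3])[CH:5]=[CH2:6])O1`, the list of bonds that change, the boat shape of the path in question, and the level and medium for which an answer was wanted. It saw no energy, no length and no bond order from the calculation.

The drawings themselves say a good deal. O3 links the methylene carbon C6 to the vinyl carbon C9. C8 is the end of that vinyl group, and C1 carries the dioxolane ring, a ring of five atoms. In the product C8-C1 is a new bond, and O3-C6 is lost. C9-O3 rises to a double bond, and C6-C5 rises to a double bond as well. C8-C9 drops to a single bond, and C5-C1 drops to a single bond. The six labelled atoms close a ring of six atoms at the transition state.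

The forecaster reasoned that both bond changes would run in one cyclic event. It expected the boat to cost more than a chair would. The forecaster thought that the dioxolane ring on C1 would leave the barrier close to that of an unsubstituted boat, perhaps a shade above it. For the geometry, it expected the carbon-oxygen bond to be stretched and the carbon-carbon contact to be the longer of the two, since it thought that the break at oxygen would run a little in front of the carbon-carbon closure. The forecaster judged that the geometry would lie about midway between the two ends.

Now to the calculation, starting with the geometry. The optimised saddle point has a single imaginary frequency of 416i cm-1. In the starting ether one finds O3-C6 measuring 1.42 Å at the reactant end of the path. At the saddle point the same pair of atoms appears as O3-C6 measuring 1.97 Å at the transition state. On that distance, the forecast of 1.98 Å for O3-C6 was 0.01 Å too long, which counts as a hit. The other pair of atoms comes next, with C8-C1 measuring 2.41 Å. The forecast of 2.30 Å for C8-C1 was 0.11 Å too short, which counts as a hit. For reference, the finished bond has C8-C1 measuring 1.54 Å at the product end of the path.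

How far have the two bonds come at that point? A word on the convention: the bond orders are of Wiberg's kind, in the IAO basis and the charges are IAO charges, at B3LYP-D3(BJ)/def2-SVP. By that measure, O3-C6 has covered 58% of the way to its product bond order at the transition state, and C8-C1 has covered 29% of the way to its product bond order. Averaged, the two forming and breaking bonds have made 43% of their change in bond order on average. As to where the saddle point lies on the way, the blind forecast that the transition state would be central holds: the transition state is central.

What remains is the height. For everything that comes now, energies are given in electronic energy at ωB97M-V/def2-TZVP//B3LYP-D3(BJ)/def2-SVP in the gas phase, unless something else is named, and a barrier is counted from the minimum at the reactant end of the path. The end points are separated by a reaction energy of -17.2 kcal/mol in electronic energy between the minima at the two ends of the path at ωB97M-V/def2-TZVP//B3LYP-D3(BJ)/def2-SVP in the gas phase. Several functionals were tried on one set of structures: on the geometries optimised at B3LYP-D3(BJ)/def2-SVP, the saddle point's and those of the minima on both sides, the barrier in electronic energy above the minimum at the reactant end of the path in the gas phase comes to 31.3 kcal/mol at B3LYP-D3(BJ)/def2-SVP, 33.0 kcal/mol at B3LYP/6-31G(d), 30.2 kcal/mol at B3LYP-D3(BJ)/6-31G(d), 30.5 kcal/mol at B3LYP-D3(BJ)/def2-TZVP and 37.6 kcal/mol at ωB97M-V/def2-TZVP. Concerning that final value, the blind forecast of 34.0 kcal/mol for the barrier in electronic energy above the minimum at the reactant end of the path at ωB97M-V/def2-TZVP//B3LYP-D3(BJ)/def2-SVP in the gas phase was 3.6 kcal/mol too low.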